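`CC[C@@H](C)/[C:8](C)=[NH+:5]\[O-:4]`

A: Look at the ring of three reacting atoms at the saddle point, C8, N5 and O4, in the step `CC[C@@H](C)/[C:8](C)=[NH+:5]\[O-:4]>>CCC(C)[C:8]1(C)[O:4][NH:5]1`.

B: Read me the reactant. What is bonded to what?

A: N5 carries a hydrogen and a positive formal charge, and O4 carries a negative one. O4 is bonded to N5 alone. C8 bears a methyl group and a sec-butyl group, and it is doubly bonded to N5.

B: And what must change to reach the product?

A: C8-O4 forms, and O4 then binds both carbon and nitrogen. C8-N5 drops to a single bond. The drawn product holds a three-membered ring of one carbon, one nitrogen and one oxygen, and neither formal charge remains.

B: Two questions, then. How high is the saddle point of this closure, and how far does that number differ from one level to the next?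

A: The saddle point and the minima on both sides were optimised at B3LYP-D3(BJ)/def2-SVP. Every other level here is a single point on those geometries.

B: Then settle the convention and start with the geometry's own level.

A: Barriers are counted from the minimum at the reactant end of the path; unless something else is named they are given in electronic energy, in the gas phase, at B3LYP-D3(BJ)/def2-SVP. The closure of C8-O4 faces a barrier of 51.7 kcal/mol in electronic energy above the minimum at the reactant end of the path at B3LYP-D3(BJ)/def2-SVP in the gas phase.

B: And the two ends of the path?

A: The step comes with an 11.9 kcal/mol reaction energy in electronic energy between the minima at the two ends of the path at B3LYP-D3(BJ)/def2-SVP in the gas phase.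

B: Now the level without the dispersion term, as single points on the same geometries. How high is the saddle point?

A: On those geometries the calculation gives a barrier of 51.8 kcal/mol in electronic energy above the minimum at the reactant end of the path at B3LYP/def2-SVP//B3LYP-D3(BJ)/def2-SVP in the gas phase.

B: What does the dispersion term do to the barrier?

A: At B3LYP-D3(BJ)/def2-SVP, in electronic energy, the D3(BJ) dispersion term moves the barrier, counted from the minimum at the reactant end of the path, by 0.1 kcal/mol, which counts as about the same.

B: And the reaction energy from those single points?

A: Here the step carries an 11.3 kcal/mol reaction energy in electronic energy between the minima at the two ends of the path at B3LYP/def2-SVP//B3LYP-D3(BJ)/def2-SVP in the gas phase.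

B: Next comes the level with another functional and another basis set, again as single points on the same geometries. How high is the saddle point now?

A: On those geometries the saddle point stands at a barrier of 47.4 kcal/mol in electronic energy above the minimum at the reactant end of the path at ωB97M-V/def2-TZVP//B3LYP-D3(BJ)/def2-SVP in the gas phase.

B: And set against the geometry's own level?

A: Going from B3LYP-D3(BJ)/def2-SVP to ωB97M-V/def2-TZVP//B3LYP-D3(BJ)/def2-SVP, in electronic energy in the gas phase, lowers the barrier, counted from the minimum at the reactant end of the path, by 4.4 kcal/mol.

B: What remains is the reaction energy on the same geometries.

A: Here the step carries a 4.2 kcal/mol reaction energy in electronic energy between the minima at the two ends of the path at ωB97M-V/def2-TZVP//B3LYP-D3(BJ)/def2-SVP in the gas phase.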